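I read the drawing before anything else. The reactant is `C[O:9][C:5](C)(O)[NH:8][CH2:3]C`. C5 carries four groups: a methyl group, a hydroxy group, the methoxy oxygen O9 and the amino nitrogen N8. N8 bears one hydrogen and the ethyl group, whose methylene carbon is C3. O9 bears a methyl group. The products are `[H]/[N:8]=[C:5](\C)O` and `C[O:9][CH2:3]C`.

Which bonds have to change? I compare the two sides. C3-O9 forms. C3-N8 breaks. C5-O9 breaks. C5-N8 rises to a double bond. The four reacting atoms C5, N8, C3 and O9 make a ring of four at the saddle point. The ethyl group is on nitrogen in the reactant and on oxygen in the product. That is the whole bookkeeping.

Now an estimate from the structures alone. The forecaster reasoned that O9 must reach C3 from the side where N8 leaves. It reasoned that the small ring forces acute angles at its corners, so the transfer should be costly. It thought that the nitrogen lone pair, pushing in at C5, would help O9 depart and would take something off the cost. For the geometry, the forecaster pictured C3 roughly between N8 and O9, with both partial bonds expected to be long. It judged nitrogen a weak leaving group and assumed the bond from C5 to O9 to be well stretched already. From that it concluded that the breaking bond at C3 would be further advanced than the forming one. It expected the contact to oxygen to be the slightly longer of the two.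

I turn to the saddle point. The calculation gives C3-O9 at 2.02 Å and C3-N8 at 2.34 Å and C5-O9 at 1.63 Å at the transition state. On the forming bond: the forecast of 2.08 Å for C3-O9 was 0.06 Å too long, which counts as a hit. On the breaking bond at C3: the forecast of 2.00 Å for C3-N8 was 0.34 Å too short. The guess that the contact to oxygen would be the longer of the two does not hold.

Lengths of different bond types are awkward to set side by side. I want bond orders, and one remark is due here: the charges are IAO charges and the bond orders are of Wiberg's kind, in the IAO basis, at B3LYP-D3(BJ)/def2-SVP on the data set's geometries. The calculation gives a bond order of 0.40 for C3-O9 at the transition state and a bond order of 0.40 for C3-N8. How far has each bond come? On the two bonds at C3: C3-O9 stands at 40% of its change in bond order, and C3-N8 stands at 60% of its change in bond order. On these two bonds: the blind forecast that C3-N8 would be further along than C3-O9 at the transition state holds: at the transition state, C3-N8 is further along than C3-O9. Next I look at the bond that lets O9 go from C5: C5-O9 stands at 33% of its change in bond order at the transition state. Against the other breaking bond: at the transition state, C5-O9 is less advanced than C3-N8. At C5-N8 the calculation finds a bond order of 1.28 for C5-N8 at the transition state. Where does the saddle point stand between the two sides? On average the three forming and breaking bonds stand at 44% of their change in bond order, and this is a central transition state. For the evenness of the changes the calculation gives a synchronicity of 0.82 at the transition state.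

Does charge pile up anywhere in the ring? The calculation puts a charge of -0.05 e on C3 at the transition state and a charge of -0.62 e on N8. Beside them stand a charge of 0.47 e on C5 and a charge of -0.38 e on O9.

Only now the energies. A word on conventions: energies are given in electronic energy at B3LYP-D3/TZVP in the gas phase, unless something else is named, and a barrier is counted from the reactant as the data set optimised it on its own. The RGD1 data set gives the energies, at B3LYP-D3/TZVP; ours, on the set's geometries, are the bond orders and charges, at B3LYP-D3(BJ)/def2-SVP; the set assigned the saddle point to this reaction with a trained classifier, and it reports no path followed from it at a DFT level. How high is the climb? The calculation gives a 79.5 kcal/mol barrier in electronic energy at B3LYP-D3/TZVP in the gas phase (above the reactant as the data set optimised it on its own). On that height: the blind forecast of 42.0 kcal/mol for the barrier in electronic energy at B3LYP-D3/TZVP in the gas phase (above the reactant as the data set optimised it on its own) was 37.5 kcal/mol too low. How do the two sides compare? The calculation gives a reaction energy of 6.4 kcal/mol in electronic energy at B3LYP-D3/TZVP in the gas phase (between the molecules of the two sides, each as the data set optimised it on its own). For the way back it gives a 73.1 kcal/mol reverse barrier in electronic energy at B3LYP-D3/TZVP in the gas phase (above the separate products, each as the data set optimised it on its own).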